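The forecaster thought first of the two ends of the double bond. The reaction as drawn is `C/[CH:10]=[CH:5]/Br.N#Cc1cccc([C:7](=[O:3])[O:2][OH:9])c1>>C[C@@H:10]1[C@@H:5](Br)[O:9]1.N#Cc1cccc([C:7]([OH:3])=[O:2])c1`. As drawn, from left to right, this step is an epoxidation of an alkene by a peracid (the Prilezhaev reaction). Here partner A is `C/[CH:10]=[CH:5]/Br`, which bears C5 and C10, and partner B is `N#Cc1cccc([C:7](=[O:3])[O:2][OH:9])c1`, which bears O2, O3, H9, C7 and O9.

The structures can be read before anything is weighed. C10 carries the methyl group and C5 carries the bromine. O9 is the end oxygen of the peroxy group and carries H9. O2 joins O9 to C7, and O3 is the carbonyl oxygen on C7. The aromatic ring bears a cyano group. C10-O9, C5-O9 and H9-O3 must form, while O9-H9 and O9-O2 must break. The first product has a three-membered ring of two carbons and one oxygen.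

The forecaster reasoned that the methyl group should make C10 the more nucleophilic end, but it probably mistook that group's effect, which is to push π density toward the far carbon, C5. It reasoned that the bromine on C5 should withdraw density and slow the attack. The forecaster expected this alkene to be sluggish toward electrophilic oxygen. The forecaster argued that the cyano group should weaken the oxygen-oxygen bond and lower the barrier somewhat. The forecaster concluded that the barrier should come from a balance of the deactivated alkene against the activated peracid. The forecaster expected O9 to lean toward C10, and it expected C10-O9 to be clearly bonding but still long. The forecaster thought that O9-O2 would be partly broken but still substantial, since the proton should have only begun to move. The forecaster inferred that long forming bonds and a moderately stretched breaking bond should place the transition state early.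

The calculation can now be taken in much the same sequence. The level is ωB97X-D/def2-SVP//B3LYP-D3(BJ)/def2-SVP in the gas phase, the energies are given in electronic energy with zero-point energy and a barrier is counted from the separated molecules, unless something else is named. The saddle point has a single imaginary frequency of 439i cm-1, and the path runs in one stage. Between the two sides of the reaction stands a reaction energy of -54.8 kcal/mol between the separate, relaxed molecules of the two sides, in electronic energy with zero-point energy at ωB97X-D/def2-SVP//B3LYP-D3(BJ)/def2-SVP in the gas phase.

The climb itself can be broken into what each partner pays and what the pair gets back. The 2.4 kcal/mol of electronic energy to distort partner A, the 27.6 kcal/mol of electronic energy to distort partner B and the electronic interaction energy of -17.8 kcal/mol between them add up to the barrier of 12.2 kcal/mol in electronic energy above the separated molecules at B3LYP-D3(BJ)/def2-SVP in the gas phase. On the convention of this text, the barrier is a barrier that comes to 22.3 kcal/mol above the separated molecules, in electronic energy with zero-point energy at ωB97X-D/def2-SVP//B3LYP-D3(BJ)/def2-SVP in the gas phase. The blind forecast of 17.0 kcal/mol for the barrier in electronic energy with zero-point energy above the separated molecules at ωB97X-D/def2-SVP//B3LYP-D3(BJ)/def2-SVP in the gas phase lies 5.3 kcal/mol under the calculated value.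

The geometry of the saddle point comes next. The new bond at the methyl-bearing carbon ends as C10-O9 at 1.46 Å at the product end of the path, and the saddle point has C10-O9 at 1.97 Å at the transition state. The forecast of 2.00 Å for C10-O9 is 0.03 Å longer than the calculated value and counts as a hit. At the two carbons, C10-O9 at the transition state, 1.97 Å, is shorter than C5-O9, 2.18 Å. The oxygen-oxygen bond that breaks starts as O9-O2 at 1.42 Å at the reactant end of the path, and the saddle point has O9-O2 at 1.84 Å at the transition state. The forecast of 1.85 Å for O9-O2 is 0.01 Å longer than the calculated value and counts as a hit. For the proton between its two oxygens, H9-O3 at the transition state, 1.64 Å, is longer than O9-H9, 1.01 Å. On its transfer, along the path H9-O3 and O9-H9 change together. In the imaginary mode, C10-O9 makes up 39% of the stretching of the several forming and breaking bonds in the imaginary mode, and O9-O2 makes up 32% of the stretching of the several forming and breaking bonds in the imaginary mode.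

The electronic side of the step comes next. The charges are IAO charges and the bond orders are of Wiberg's kind, in the IAO basis, at B3LYP-D3(BJ)/def2-SVP. Between the partners, partner A has given up 0.34 e of charge at the transition state, and partner B has taken up 0.34 e of charge at the transition state. O2 has -0.16 e on O2 at the reactant end of the path and -0.35 e on O2 at the transition state. Among the carbon-oxygen bonds that form, the bond order of C10-O9 at the transition state, 0.35, is larger than that of C5-O9, 0.26. Of the two bonds to O9 that break, the bond order of O9-O2 at the transition state, 0.50, is smaller than that of O9-H9, 0.71.

Progress along each change puts all of these bonds on a common scale. On that scale, O9-O2 stands at 48% of its change in bond order at the transition state, and C10-O9 stands at 40% of its change in bond order. For the second carbon-oxygen bond, C5-O9 stands at 27% of its change in bond order. For the proton transfer, H9-O3 stands at 14% of its change in bond order, and O9-H9 stands at 10% of its change in bond order. The several forming and breaking bonds have made 28% of their change in bond order on average. The blind forecast that the transition state would be early holds: the transition state is early.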